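The bonds to be made and broken in this step, `[H]/[N:3]=[C:9](\C)[CH:1](C)[C:7](C)(N)[OH:8]>>C/[C:9]([NH2:3])=[CH:1]/C.C[C:7](N)=[O:8]`, are N3-H8, which forms, and O8-H8 and C7-C1, which break. What is called its class here: steps of two public data sets, computed anew, whose bonds form, break and change in order between the same elements and in the same pattern as this one's.

What is the starting molecule? It is a single open chain, and its reacting atoms run in the line N3, C9, C1, C7, O8, with H8 on O8 at the end of that line. N3 is joined to C9 by a double bond, and it bears one hydrogen besides: this end of the chain is an imine. No atom on either side of the reaction carries a formal charge.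

What sits at the carbon atoms of that line? C9 bears a methyl group. C1 bears one hydrogen and a methyl group. C7 bears a methyl group, an amino group and the hydroxyl group of O8, which makes it the carbon of a hemiaminal.

Where does H8 go? It passes from O8 to the imine nitrogen N3. At the saddle point the reacting atoms H8, N3, C9, C1, C7 and O8 form a ring of six atoms.

What does the loss of C7-C1 do to the chain? It cuts the molecule in two, and one reactant gives two products.

What is new in those products? In one, an enamine, C9-C1 rises to a double bond and C9-N3 drops to a single bond, and N3 is now an amino group with two hydrogens. In the other, acetamide, C7-O8 rises to a double bond, and C7 keeps its methyl and amino groups.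

Electronic energies in the gas phase, barriers from the minimum at the reactant end of the path; both levels on geometries from B3LYP-D3(BJ)/def2-SVP.

At M06-2X/def2-TZVP this step's barrier is 28.8 kcal/mol, at ωB97M-V/def2-TZVP 29.3 kcal/mol: a move by +0.5 kcal/mol.

That move has a median of +0.5 kcal/mol in its class (31 steps computed alike) and runs from -0.1 kcal/mol to +1.4 kcal/mol in eight of ten: this step lies inside that span.

A small median move, +0.5 kcal/mol: what counts on a next step of this class computed alike is the allowance, 0.9 kcal/mol around the barrier at M06-2X/def2-TZVP with the median added: it held in eight of ten or more of these steps.

For this step the sum is 29.3 kcal/mol and the barrier at ωB97M-V/def2-TZVP 29.3 kcal/mol: 0.0 kcal/mol apart, within the allowance; taken as it is, the barrier at M06-2X/def2-TZVP misses that at ωB97M-V/def2-TZVP by 0.5 kcal/mol; this step is itself among the 31 steps counted.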